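Take the ketone `FC(F)(F)O[C:5]1=[C:7](Cl)[C@H:4]2CC[C@@H:1]1[C:2]2=[O:6]`. C2 carries the carbonyl oxygen O6 and is bonded to C1 and C4. C5 bears the trifluoromethoxy group and C7 bears the chlorine, with a double bond drawn between them. C5 is bonded to C1, and C7 is bonded to C4. Two methylene groups complete the link between C1 and C4.

The step as drawn is `FC(F)(F)O[C:5]1=[C:7](Cl)[C@H:4]2CC[C@@H:1]1[C:2]2=[O:6]>>[O+:6]#[C-:2].FC(F)(F)O[C:5]1=[CH:1]CC[CH:4]=[C:7]1Cl`. The step drawn here, read from left to right, is a cheletropic loss of carbon monoxide from a cyclic ketone to a diene. C4-C2 and C1-C2 break, and C2 leaves with O6 as carbon monoxide. C4-C7 and C5-C1 each rise to a double bond, while C7-C5 drops to a single bond. The ring left behind has six carbons: C1, C5, C7, C4 and the two methylene carbons.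

How hard should that be? The forecaster reasoned that opening the bicyclic skeleton and forming the strong triple bond of carbon monoxide should carry the step. The forecaster thought that the chlorine and the trifluoromethoxy group should help the new diene a little and ease the barrier slightly. The forecaster expected a decarbonylation that heat could reach but that would not go by itself. The forecaster also expected the reaction to be downhill in electronic energy even before any gain from releasing a gas. It reasoned that opening the skeleton and conjugating the new double bonds should outweigh the two lost sigma bonds.

Now for the calculation: unless something else is named, an energy here is an electronic energy at ωB97M-V/def2-TZVP on geometries from B3LYP-D3(BJ)/def2-SVP in the gas phase, and a barrier is counted from the reactant at its lowest located minimum. The saddle point stands at a 36.4 kcal/mol barrier in electronic energy above the reactant at its lowest located minimum at ωB97M-V/def2-TZVP//B3LYP-D3(BJ)/def2-SVP in the gas phase. The blind forecast of 27.0 kcal/mol for the barrier in electronic energy above the reactant at its lowest located minimum at ωB97M-V/def2-TZVP//B3LYP-D3(BJ)/def2-SVP in the gas phase was 9.4 kcal/mol too low.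

What happens to that figure when the kind of energy changes? Next in line stands a 33.8 kcal/mol barrier in electronic energy with zero-point energy above the reactant at its lowest located minimum at ωB97M-V/def2-TZVP//B3LYP-D3(BJ)/def2-SVP in the gas phase. The enthalpy of activation is the heat content of the saddle point minus that of the reactant, with vibrational and thermal energy included. For this quantity the step shows a 34.2 kcal/mol barrier in enthalpy above the reactant at its lowest located minimum at ωB97M-V/def2-TZVP//B3LYP-D3(BJ)/def2-SVP in the gas phase. Then comes a 33.2 kcal/mol barrier in free energy (harmonic, 1 atm) above the reactant at its lowest located minimum at ωB97M-V/def2-TZVP//B3LYP-D3(BJ)/def2-SVP in the gas phase. Another way of handling the soft vibrations brings a 33.4 kcal/mol barrier in free energy (low modes after Grimme, 1 atm) above the reactant at its lowest located minimum at ωB97M-V/def2-TZVP//B3LYP-D3(BJ)/def2-SVP in the gas phase. With the other standard state come a 33.2 kcal/mol barrier in free energy (harmonic, 1 M) above the reactant at its lowest located minimum at ωB97M-V/def2-TZVP//B3LYP-D3(BJ)/def2-SVP in the gas phase and a 33.4 kcal/mol barrier in free energy (low modes after Grimme, 1 M) above the reactant at its lowest located minimum at ωB97M-V/def2-TZVP//B3LYP-D3(BJ)/def2-SVP in the gas phase.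

On the same geometries, what do other levels give? Side by side, with the saddle point and the minima on both sides kept as optimised at B3LYP-D3(BJ)/def2-SVP, the barrier in electronic energy above the reactant at its lowest located minimum in the gas phase comes to 33.5 kcal/mol at B3LYP-D3(BJ)/def2-SVP, 35.3 kcal/mol at M06-2X/6-31G(d), 40.3 kcal/mol at PBE0-D3(BJ)/def2-SVP, 38.5 kcal/mol at ωB97X-D/def2-TZVP and 36.4 kcal/mol at ωB97M-V/def2-TZVP. Each can also be set against the starting figure. Here, in electronic energy in the gas phase, the change from B3LYP-D3(BJ)/def2-SVP to M06-2X/6-31G(d)//B3LYP-D3(BJ)/def2-SVP raises the barrier, counted from the reactant at its lowest located minimum, by 1.8 kcal/mol. The next comparison brings in another functional: in electronic energy in the gas phase, the change from B3LYP-D3(BJ)/def2-SVP to PBE0-D3(BJ)/def2-SVP//B3LYP-D3(BJ)/def2-SVP raises the barrier, counted from the reactant at its lowest located minimum, by 6.8 kcal/mol. In electronic energy in the gas phase, the change from B3LYP-D3(BJ)/def2-SVP to ωB97X-D/def2-TZVP//B3LYP-D3(BJ)/def2-SVP raises the barrier, counted from the reactant at its lowest located minimum, by 5.0 kcal/mol.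

Where does the step lead? The path ends with a reaction energy in electronic energy between the minima at the two ends of the path at B3LYP-D3(BJ)/def2-SVP in the gas phase that comes to 6.4 kcal/mol. The step has a reaction energy in electronic energy between the minima at the two ends of the path at ωB97M-V/def2-TZVP//B3LYP-D3(BJ)/def2-SVP in the gas phase that comes to 4.1 kcal/mol. The calculation adds a reaction energy in electronic energy between the separate, relaxed molecules of the two sides at ωB97M-V/def2-TZVP//B3LYP-D3(BJ)/def2-SVP in the gas phase that comes to 5.9 kcal/mol. The blind forecast of -12.0 kcal/mol for the reaction energy in electronic energy between the separate, relaxed molecules of the two sides at ωB97M-V/def2-TZVP//B3LYP-D3(BJ)/def2-SVP in the gas phase was 17.9 kcal/mol too low.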